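Notes to self on the ring opening of `C[C@H]1CO[C@@H](C)C1` to `[CH-]=[O+][C@@H](C)CCC`; labelled, the step is `C[C@H]1C[C@@H:1](C)[CH2:2][O:8]1>>C[C@@H](C[CH2:1]C)[O+:8]=[CH-:2]`.

Start with what sits where. The reactant is a five-membered ring holding one oxygen, O8. C2 is the ring methylene next to O8, and H2 is one of its hydrogens. C1 is the ring carbon on the other side of C2; it carries a methyl group, one hydrogen and a bond to the next ring methylene. The second methyl group sits on the carbon on the far side of O8 and takes no part. Three bonds change as drawn. C1-C2 breaks, which opens the ring. C2-H2 breaks. C1-H2 forms. The three reacting atoms C1, C2 and H2 make a ring of three atoms at the transition state. In the product C1 is an ordinary saturated carbon in an open chain, and C2 is a terminal carbon with one hydrogen, drawn with a formal negative charge and doubly bonded to a formally positive O8.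

What would one expect from the structures alone? The forecaster reasoned that this is a carbene insertion into a carbon-hydrogen bond run backwards. It reasoned that the insertion itself should need almost no activation, so the barrier of the opening should be close to the whole energy cost of making the divalent carbon. The forecaster argued that the alkoxy group on C2 would stabilise that carbon only in part, and it expected a very high barrier. On the sequence, the forecaster thought that C1-C2 should stretch and give way before H2 leaves C2. The forecaster pictured a single transition state on a path that would still show two recognisable stages. It also expected the transition state to be late, since the step should cost so much energy.

Now along the path. Conventions for later reference: barriers are counted from the minimum at the reactant end of the path; unless something else is named they are given in electronic energy, in the gas phase, at B3LYP-D3(BJ)/def2-SVP; the charges are IAO charges and the bond orders are of Wiberg's kind, in the IAO basis.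

The thing to look at near the reactant end is where H2 stands relative to C1 and how long the ring bond is: at 1% of the stretch of the path in which the bonds change the electronic energy at B3LYP-D3(BJ)/def2-SVP in the gas phase is 41.6 kcal/mol above the minimum at the reactant end of the path, with C1-H2 at 2.31 Å (bond order 0.00), C2-H2 at 1.10 Å (0.95), C1-C2 at 2.09 Å (0.83).

Where is the top? The calculation says that the transition state comes at 35% of the stretch of the path in which the bonds change. The height there comes out as a barrier of 81.6 kcal/mol in electronic energy above the minimum at the reactant end of the path at B3LYP-D3(BJ)/def2-SVP in the gas phase. With the other functional on the same geometry the calculation gives a barrier of 84.5 kcal/mol in electronic energy above the minimum at the reactant end of the path at ωB97M-V/def2-TZVP//B3LYP-D3(BJ)/def2-SVP in the gas phase. On the height, the blind forecast of 80.0 kcal/mol for the barrier in electronic energy above the minimum at the reactant end of the path at B3LYP-D3(BJ)/def2-SVP in the gas phase came out 1.6 kcal/mol too low, which counts as a hit. On where the top lies, the blind forecast that the transition state would be late does not hold: judged by how far the bond changes have come, the transition state is central.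

Next question: how do the three bonds pace themselves? The calculation gives a midpoint for each. C1-C2 reaches half of its change at 34% of the stretch of the path in which the bonds change. C2-H2 reaches half of its change at 38% of that stretch, and C1-H2 reaches half of its change at 38% of that stretch. On the sequence, the blind forecast that C1-C2 would change before C2-H2 along the path stays open: the calculation does not settle it. On the shape of the path, the forecast that the path would run in two stages does not hold: the path runs in one stage.

Finally the product end, where the things to check are the distance from H2 to C2, the gap between C1 and C2, and the energy that remains: at 97% of the stretch of the path in which the bonds change the electronic energy at B3LYP-D3(BJ)/def2-SVP in the gas phase is 70.9 kcal/mol above the minimum at the reactant end of the path, with C1-H2 at 1.11 Å (bond order 0.89), C2-H2 at 1.95 Å (0.06), C1-C2 at 2.82 Å (0.05). At this level the insertion, which climbs from the product end back to the top, needs more activation than the forecaster expected.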